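`CC[c:5]1o[cH:2][cH:7][cH:6]1.CC(=O)OC[CH:8]=[O:9]`

The ring in which the bonds change has six atoms, C2, C7, C6, C5, O9 and C8, and it belongs to this step: `CC[c:5]1o[cH:2][cH:7][cH:6]1.CC(=O)OC[CH:8]=[O:9]>>CC[C@:5]12O[C@H:2]([CH:7]=[CH:6]1)[C@@H:8](COC(C)=O)[O:9]2`. Reading the drawing: `CC[c:5]1[cH:6][cH:7][cH:2]o1` is a five-membered ring with its oxygen between C2 and C5, the ethyl group on C5 and a hydrogen on C2. The partner `CC(=O)OC[CH:8]=[O:9]` brings the carbonyl C8-O9, with the acetoxymethyl group on C8. Two bonds form, C2-C8 and C5-O9. C7-C6 rises to a double bond, C2-C7 and C6-C5 drop to single bonds, and C8-O9 drops to a single bond. Shape of the saddle point: exo, with acetoxymethyl as the reference group.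

The step drawn here, read from left to right, is a hetero-Diels-Alder reaction of a diene with a heterodienophile.

Open questions for these notes: how high is the barrier of this step, and what does "the barrier" mean when one saddle point can carry several numbers? Which kind of energy is being quoted, and which level of theory stands behind it?

Fix the convention first. The level is ωB97M-V/def2-TZVP//B3LYP-D3(BJ)/def2-SVP in the gas phase, the energies are given in electronic energy and a barrier is counted from the separated molecules, unless something else is named. On that footing the calculation has a barrier of 19.9 kcal/mol at ωB97M-V/def2-TZVP//B3LYP-D3(BJ)/def2-SVP in the gas phase, in electronic energy, above the separated molecules.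

Now the kinds of energy, one at a time, with the same saddle point and the same separated molecules. With the zero-point term included, the step has a barrier of 21.7 kcal/mol at ωB97M-V/def2-TZVP//B3LYP-D3(BJ)/def2-SVP in the gas phase, in electronic energy with zero-point energy, above the separated molecules. The enthalpy version is a barrier of 21.0 kcal/mol at ωB97M-V/def2-TZVP//B3LYP-D3(BJ)/def2-SVP in the gas phase, in enthalpy, above the separated molecules. Free energy comes next, and its plain harmonic form gives a barrier of 34.7 kcal/mol at ωB97M-V/def2-TZVP//B3LYP-D3(BJ)/def2-SVP in the gas phase, in free energy (harmonic, 1 atm), above the separated molecules. Treating the low modes separately gives a barrier of 35.8 kcal/mol at ωB97M-V/def2-TZVP//B3LYP-D3(BJ)/def2-SVP in the gas phase, in free energy (low modes after Grimme, 1 atm), above the separated molecules.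

The standard state is the reference to which a free energy is tied: for dissolved molecules a fixed molarity, where the gas convention uses a fixed pressure.

On that molar footing, the harmonic form becomes a barrier of 32.8 kcal/mol at ωB97M-V/def2-TZVP//B3LYP-D3(BJ)/def2-SVP in the gas phase, in free energy (harmonic, 1 M), above the separated molecules. With both choices made, the step carries a barrier of 33.9 kcal/mol at ωB97M-V/def2-TZVP//B3LYP-D3(BJ)/def2-SVP in the gas phase, in free energy (low modes after Grimme, 1 M), above the separated molecules. Worth keeping the shifts at the geometry's own level too. For the zero-point term, going from electronic energy to electronic energy with zero-point energy at B3LYP-D3(BJ)/def2-SVP in the gas phase raises the barrier, counted from the separated molecules, by 1.8 kcal/mol. For the final kind of energy, going from electronic energy to free energy (low modes after Grimme, 1 M) at B3LYP-D3(BJ)/def2-SVP in the gas phase raises the barrier, counted from the separated molecules, by 14.0 kcal/mol.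

Next question: what happens when the structures stay put and only the level changes? One set of structures, the saddle point and the minima on both sides as optimised at B3LYP-D3(BJ)/def2-SVP, gives a barrier in electronic energy above the separated molecules in the gas phase of 18.1 kcal/mol at B3LYP-D3(BJ)/def2-SVP, 17.6 kcal/mol at M06-2X/6-31G(d), 14.6 kcal/mol at PBE0-D3(BJ)/def2-SVP, 17.1 kcal/mol at PBE0-D3(BJ)/def2-TZVP and 19.9 kcal/mol at ωB97M-V/def2-TZVP. Two shifts against the geometry's own level go in these notes as well. The first one: in electronic energy in the gas phase, the change from B3LYP-D3(BJ)/def2-SVP to M06-2X/6-31G(d)//B3LYP-D3(BJ)/def2-SVP moves the barrier, counted from the separated molecules, by 0.5 kcal/mol: the two values count as about the same. The second one: in electronic energy in the gas phase, the change from B3LYP-D3(BJ)/def2-SVP to PBE0-D3(BJ)/def2-SVP//B3LYP-D3(BJ)/def2-SVP lowers the barrier, counted from the separated molecules, by 3.5 kcal/mol.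

Where does the path end in energy, once `CC[C@@]12C=C[C@@H](O1)[C@@H](COC(C)=O)O2` has formed? The step has a reaction energy of 7.6 kcal/mol at B3LYP-D3(BJ)/def2-SVP in the gas phase, in electronic energy, between the minima at the two ends of the path. The path also has a reaction energy of 1.6 kcal/mol at ωB97M-V/def2-TZVP//B3LYP-D3(BJ)/def2-SVP in the gas phase, in electronic energy, between the minima at the two ends of the path.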